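The bonds to be made and broken are named by the labels in this reaction: `CO[B:7](OC)[CH2:9]/[CH:4]=[CH:2]/Cl.FC(F)C[CH:8]=[O:3]>>CO[B:7](OC)[O:3][C@@H:8](CC(F)F)[C@H:2](Cl)[CH:4]=[CH2:9]`. As drawn, from left to right, this step is an allylboration of an aldehyde. Two bonds have to be made, C2-C8 and B7-O3, and one has to be broken, C9-B7.

The boron compound is a dimethyl ester of a boronic acid. B7 carries two methoxy groups and one carbon, the methylene C9. C9 is attached to C4, and C4 is joined by a double bond to C2. C2 carries a hydrogen and a chlorine atom, and as drawn the chlorine and C9 stand trans across that double bond. The other molecule is a short aldehyde. C8 is its carbonyl carbon, double-bonded to O3, and it carries one hydrogen and a methylene group, which leads on to a carbon with two fluorine atoms.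

C2, the chlorine-bearing end of the alkene, is the carbon that meets C8, and C2-C8 forms. O3 goes to boron as B7-O3 forms, and C9-B7 breaks. Three other bonds change order. O3-C8 drops to a single bond, C2-C4 drops to a single bond, and C4-C9 rises to a double bond. The methoxy groups on B7, the chlorine on C2 and the fluorinated chain on C8 come through the step unchanged.

What is new in the product is a carbon-carbon bond between two stereocentres, C8 and C2, each drawn with a defined configuration. C8 bears the oxygen, now on boron, and C2 bears the chlorine beside a terminal vinyl group. B7 ends with three oxygen atoms and no carbon.

Gas phase, electronic energies, barriers from the separated molecules; the geometries come from B3LYP-D3(BJ)/def2-SVP. The path computed for this step runs through the boat saddle point, though the chair is lower in energy. 12.0 kcal/mol at M06-2X/def2-TZVP, 13.6 kcal/mol at ωB97M-V/def2-TZVP: this step's barrier moves by +1.6 kcal/mol between the two. That move has a median of +2.2 kcal/mol in its class (70 steps computed alike) and runs from +1.6 kcal/mol to +2.9 kcal/mol in eight of ten: this step lies at the lower edge of that span. Add the class's median to a barrier at M06-2X/def2-TZVP: in eight of ten or more of these steps the sum lay within 0.7 kcal/mol of the barrier at ωB97M-V/def2-TZVP; on a next step of the class allow for as much. This step's own sum, 14.2 kcal/mol, misses its barrier at ωB97M-V/def2-TZVP by 0.6 kcal/mol: within the allowance; taken as it is, the barrier at M06-2X/def2-TZVP misses that at ωB97M-V/def2-TZVP by 1.6 kcal/mol; this step is itself among the 70 steps counted.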